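Bonds to account for in `COC(=O)[C@@:5]12[C@](C)(CO)C[C@@H:2]([CH:3]=[CH:7]1)[O:1][C:9]2=O>>COC(=O)[C:5]1=[CH:7][CH:3]=[CH:2]C[C@@]1(C)CO.O=[C:9]=[O:1]`: C5-C9 and C2-O1 break, and no bond forms between atoms that start apart. The step drawn here, read from left to right, is a retro-Diels-Alder loss of carbon dioxide from the bicyclic adduct of a 2-pyrone and an alkene.

The adduct on the left has two bridgehead carbons, C5 and C2, and three bridges of two atoms each run between them. One bridge is the alkene, C7 and C3, each with one hydrogen. One is the lactone link: C9 is bonded to C5, carries a carbonyl oxygen and is single-bonded to O1, and O1 goes on to C2. The third bridge is all carbon: an unlabelled quaternary carbon bonded to C5, then a methylene group bonded to C2. Each pair of bridges closes a six-membered ring as drawn, three such rings in all.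

Now what sits on and next to the reacting atoms. C5 carries a methyl ester group, beside its bonds to C9, C7 and the quaternary carbon, and it has no hydrogen. That quaternary neighbour bears a methyl group and a hydroxymethyl group. C2 carries one hydrogen and has the methylene group as a neighbour. C9 has nothing on it beyond its carbonyl oxygen, and O1 has no neighbours other than C9 and C2.

On the right stand two molecules. Carbon dioxide is C9 with O1 and the carbonyl oxygen. The other is a six-membered carbon ring made of C5, C7, C3, C2, the methylene group and the quaternary carbon. The ester group stays on C5, and the methyl and hydroxymethyl groups stay on the quaternary carbon.

Reading the two sides against each other: C5-C7 rises to a double bond, C3-C2 rises to a double bond, C7-C3 drops to a single bond, and O1-C9 rises to a double bond. The ring on the right is a diene, with the ester group on its end carbon C5 and the methylene group bonded to its other end carbon C2.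

How far have C5-C9 and C2-O1 come at the saddle point, and where does that put this step among its class?

At B3LYP-D3(BJ)/def2-SVP in the gas phase: electronic energies, counted from the minimum at the reactant end of the path; a bond's progress is the share made of its change in Wiberg bond order between the path's two ends. 28.5 kcal/mol is the barrier, -16.3 kcal/mol the reaction energy. The saddle point has C5-C9 at 1.90 Å (bond order 0.51) and C2-O1 at 2.07 Å (bond order 0.31). The 246 steps of its class, computed alike, have a median of 54% for how far the two breaking bonds have come at the saddle point, and eight of ten lie between 53% and 55%; here it is 54% on the mean: this step lies at that median. These steps split at their median reaction energy, -9.5 kcal/mol: the more downhill half has its saddle points at a median of 54%, the other half at 54%: within a point of each other: in this class the two halves do not part; this step is of the more downhill half. Beside two other classes computed alike, from the most downhill on, each with its median reaction energy and the median of how far the bonds have come at its saddle points: 44 steps of the kind an uncatalysed four-centre hydrosilylation of a carbonyl group: -36.5 kcal/mol, 42%; this step's own class, 246 steps: -9.5 kcal/mol, 54%; 648 steps of the kind a [1,5]-sigmatropic hydrogen shift: -1.4 kcal/mol, 49%. Of every 100 steps of this step's class 0 have the bond in C5-C9's place further along at the saddle point, 100 the one in C2-O1's place, and in 0 the two are level or no call can be made; in this step C2-O1 is the further along. On a next step of this step's class allow for one point to either side of the class's median: eight of ten or more of its steps lie within that.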